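How high is the barrier in this step, `o1c(c(-c2ccccc2)c(OC[CH:7]=[CH2:1])[c:5]c1CC(C)C)=O>>c1ccccc1-c1c(oc(CC(C)C)[c:5]2c1OC[CH:7][CH2:1]2)=O`? This is a six-membered ring closure by an aryl radical on an allyl group. Any number has to wait until the drawing has been read with care. In the reactant, C5 is the radical carbon, a ring atom that bears no hydrogen. Its neighbours in the ring are the carbon with the isobutyl group and the carbon with the allyloxy oxygen. One ring position beyond that oxygen-bearing carbon sits the phenyl group, next to the ring carbonyl. The allyl group hangs from the oxygen: a methylene carbon, then C7, then the terminal C1. In the product C1-C5 is a new bond, C1-C7 falls to a single bond, and C7 carries the radical. A second ring of six atoms now shares a bond with the first.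

What has to be known? Three things, and the drawing gives none of them. How close do C5 and C1 have to come at the transition state? How much has the double bond stretched there? And what does the step cost? The second question needs a reference, and the reactant has C1-C7 of length 1.32 Å at the reactant end. Against that stands C1-C5 at 2.34 Å at the saddle, with a C1-C7 distance of 1.34 Å in the transition state. For comparison, the product has C1-C5 at 1.51 Å at the path's end, beside C1-C7 at 1.48 Å at the end of the path.

Lengths alone leave the cost open, and an energy has to be brought in. Geometries and energies were produced by a neural network potential, OrbMol v2. For what comes next, barriers count from the path's first minimum, as gas-phase free energy (low modes treated after Grimme, 1 atm and 298 K). So how high is the climb to the transition state? The computation finds a barrier of 8.0 kcal/mol. And where does the step finish, once the new bond has formed? The step comes out with a -38.1 kcal/mol reaction energy, from the first minimum to the last. The path started from a single starting conformer. The potential imitates ωB97M-V/def2-TZVPD.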